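Same two starting materials, two possible rings. One partner is `N#CC/[CH:4]=[S+:9]/[O-:1]`: C4 carries a hydrogen and the cyanomethyl chain and is double-bonded to S9, and S9 in turn holds O1, with the formal positive charge drawn on S9 and the formal negative charge on O1. The other partner is the alkyne `CC(C)(C)[C:7]#[CH:8]`, whose triple bond joins C7, bearing the tert-butyl group, to C8, bearing just a hydrogen.

The C4, S9, O1 unit adds across that triple bond through its two ends, C4 and O1, and a five-membered ring closes. What differs is which alkyne carbon goes to which end. In `N#CC/[CH:4]=[S+:9]/[O-:1].CC(C)(C)[C:7]#[CH:8]>>CC(C)(C)[C:7]1=[CH:8][O:1][S:9][C@@H:4]1CC#N`, the substituted carbon at carbon path, C4-C7 and O1-C8 form. In `N#CC/[CH:4]=[S+:9]/[O-:1].CC(C)(C)[C:7]#[CH:8]>>CC(C)(C)[C:7]1=[CH:8][C@H:4](CC#N)[S:9][O:1]1`, the substituted carbon at oxygen path, C4-C8 and O1-C7 form. The ring of `CC(C)(C)[C:7]1=[CH:8][O:1][S:9][C@@H:4]1CC#N` runs C4, C7, C8, O1, S9, with the tert-butyl group on the carbon next to C4. The ring of `CC(C)(C)[C:7]1=[CH:8][C@H:4](CC#N)[S:9][O:1]1` runs C4, C8, C7, O1, S9, with the tert-butyl group on the carbon bonded to O1. On either path C4-S9 drops to a single bond and C7-C8 drops to a double bond.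

That leaves three things to ask. How far has each new bond come at the transition state, where the reacting atoms form a ring of five atoms? Which pairing has the lower barrier? And where does the charge sit at each transition state?

By bond order is meant the Wiberg bond order in the IAO basis, by charge the IAO charge, at B3LYP-D3(BJ)/def2-SVP. Start with the pairing that joins C4 to C7: C4-C7 has made 32% of its change in bond order at the transition state of the substituted carbon at carbon path, and O1-C8 has made 31% of its change in bond order. How do these two bonds stand against each other? At the transition state of the substituted carbon at carbon path, C4-C7 and O1-C8 are about equally far along. Now the pairing that joins C4 to C8: C4-C8 has made 37% of its change in bond order at the transition state of the substituted carbon at oxygen path, and O1-C7 has made 21% of its change in bond order. The same question gets this answer: C4-C8 is further along than O1-C7 at the transition state of the substituted carbon at oxygen path. And where do the two transition states lie between starting materials and ring? The transition state is early in both paths.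

Now the energies. What follows is electronic energy at ωB97M-V/def2-TZVP on geometries from B3LYP-D3(BJ)/def2-SVP in the gas phase wherever nothing else is named, with each barrier counted from the separated molecules. In the calculation, going from the substituted carbon at carbon path to the substituted carbon at oxygen path lowers the barrier in electronic energy above the separated molecules at ωB97M-V/def2-TZVP//B3LYP-D3(BJ)/def2-SVP in the gas phase by 6.6 kcal/mol, from 24.6 kcal/mol to 18.0 kcal/mol. On that basis, the substituted carbon at oxygen path is favoured over the substituted carbon at carbon path, of the paths computed. For comparison, the barrier in electronic energy above the separated molecules at B3LYP-D3(BJ)/def2-SVP in the gas phase on the substituted carbon at oxygen path, 6.9 kcal/mol, is lower than that on the substituted carbon at carbon path, 13.7 kcal/mol. Once the rings are closed, the reaction energy in electronic energy between the separate, relaxed molecules of the two sides at ωB97M-V/def2-TZVP//B3LYP-D3(BJ)/def2-SVP in the gas phase on the substituted carbon at oxygen path, -58.5 kcal/mol, is lower than that on the substituted carbon at carbon path, -52.5 kcal/mol.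

Back to the charges, and to the two carbons of the alkyne. With C4 joined to C7, these carbons carry a charge of -0.09 e on C7 at the transition state of the substituted carbon at carbon path and a charge of -0.13 e on C8. With C4 joined to C8, they carry a charge of 0.06 e on C7 at the transition state of the substituted carbon at oxygen path and a charge of -0.26 e on C8. O1 is the atom with the formal negative charge in the drawn starting structure. At the two transition states, the charge on O1 at the transition state of the substituted carbon at oxygen path, -0.74 e, is more negative than that at the transition state of the substituted carbon at carbon path, -0.67 e. Does the charge on O1 at the transition state go along with the barrier? In this pair the lower barrier in electronic energy above the separated molecules at ωB97M-V/def2-TZVP//B3LYP-D3(BJ)/def2-SVP in the gas phase goes with the more negative charge on O1 at the transition state.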